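`COC[C@@H:9]1[CH:5]=[C:2](C)[O:8]1`

A methyl group sits on C2 and a methoxymethyl group on C9 in the reactant of `COC[C@@H:9]1[CH:5]=[C:2](C)[O:8]1>>COC/[CH:9]=[CH:5]\[C:2](C)=[O:8]`. As drawn, from left to right, this step is a four-electron ring opening of a 2H-oxete. The reactant `COC[C@@H:9]1[CH:5]=[C:2](C)[O:8]1` has a four-membered ring built from C2, C5, C9 and O8, that is, three carbons and one oxygen. C2 and C5 are joined by a double bond, and O8 is attached to the alkene carbon C2, so the ring contains a cyclic enol ether. C5 bears one hydrogen and stands between C2 and C9. C9 is the saturated ring carbon and the one stereocentre of the molecule: it carries one hydrogen, the methoxymethyl group, O8 and C5. The ether oxygen of the side chain is separated from C9 by a methylene carbon and takes part in none of the bonds that change. Reactant and product are isomers. One bond breaks: O8-C9, and with it the ring opens. The other three changes lie between atoms already bonded to each other. O8-C2 rises to a double bond, C5-C9 rises to a double bond, and C2-C5 drops to a single bond. The product `COC/[CH:9]=[CH:5]\[C:2](C)=[O:8]` is an open-chain enone: C2 is now a ketone carbon bearing the methyl group and the carbonyl oxygen O8, while C5 and C9 are the two carbons of the new alkene, each with one hydrogen. As drawn, C2 and the methylene carbon of the side chain stand cis across C5-C9. Barriers from the reactant at its lowest located minimum, in electronic energy, in the gas phase, on geometries optimised at B3LYP-D3(BJ)/def2-SVP. 27.6 kcal/mol at B3LYP-D3(BJ)/def2-SVP, 26.4 kcal/mol at B3LYP-D3(BJ)/def2-TZVP: this step's barrier moves by -1.2 kcal/mol between the two. Among the 206 steps of its class computed alike the median move is -1.8 kcal/mol; between -2.4 kcal/mol and -1.3 kcal/mol lie eight of ten: this step lies over the upper end of that span. What to allow for on a next step of this class computed alike: 0.6 kcal/mol around the barrier at B3LYP-D3(BJ)/def2-SVP with the class's median added, as in eight of ten or more of these steps. Tried on this step: 25.8 kcal/mol expected, 26.4 kcal/mol found at B3LYP-D3(BJ)/def2-TZVP: off by 0.6 kcal/mol, inside the allowance.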